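The question is which bonds the step `CO[C:9](C)=[C:8]=O.C1C[CH:7]=[CH:6]1>>CO[C@:9]1(C)[C:8](=O)[C@H:6]2CC[C@@H:7]12` makes and changes, and what stands at its reacting atoms.

As drawn, from left to right, this step is a [2+2] cycloaddition of a ketene with an alkene to a cyclobutanone.

On the ketene, C9 carries a methoxy group and a methyl group and is doubly bonded to C8, while C8 has the carbonyl oxygen as its other partner. On the alkene, C6 and C7 each carry one hydrogen and one methylene group, and the two methylene groups are bonded to each other. The alkene is cyclobutene, a four-membered ring.

Two bonds form: C9-C7 and C8-C6. C9-C8 drops to a single bond, and C6-C7 drops to a single bond.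

The product is a bicyclic ketone in which two four-membered rings share one bond. That shared bond is C6-C7. The new ring runs through C9, C8, C6 and C7, with C8 as its carbonyl carbon. C9 is now bonded to the methoxy oxygen, the methyl carbon, C8 and C7, and it bears no hydrogen. C6 has C8, C7, a methylene carbon and a hydrogen as neighbours, and C7 has C9, C6, a methylene carbon and a hydrogen. The product as drawn has a defined configuration at C9, C6 and C7.

Each reaction energy is taken between the separate, relaxed molecules of the two sides; all energies are electronic energies in the gas phase; the two levels differ in how the energy is computed, not in the structures: the geometries are those of B3LYP-D3(BJ)/def2-SVP. At B3LYP/def2-SVP this step's reaction energy is -32.6 kcal/mol; at B3LYP-D3(BJ)/def2-SVP it is -40.1 kcal/mol: a shift of -7.5 kcal/mol. In this class, with 85 steps counted, the shift has a median of -6.2 kcal/mol, eight of ten from -7.5 kcal/mol to -5.0 kcal/mol; this step is among those counted and lies at the lower end of that span. With a further step of this class in hand, the reaction energy at B3LYP-D3(BJ)/def2-SVP is estimated as the one at B3LYP/def2-SVP less 6.2 kcal/mol, with a margin of 1.3 kcal/mol (how far that span reaches from its median); it is the shift's spread that the margin measures: how near either level comes to the true value is another matter. Worked on this step, -32.6 kcal/mol less 6.2 kcal/mol makes -38.8 kcal/mol; at B3LYP-D3(BJ)/def2-SVP the calculation gives -40.1 kcal/mol, a gap of 1.3 kcal/mol, inside the margin.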